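Fluoro member: `Cl[C:2]1=[CH:3][CH:4]=[CH:5]C1.COC(=O)[C:1](F)=[CH2:7]>>COC(=O)[C@@:1]1(F)[C@@:2]2(Cl)C[C@H:5]([CH:4]=[CH:3]2)[CH2:7]1`

Bromo member: `Cl[C:2]1=[CH:3][CH:4]=[CH:5]C1.COC(=O)[C:1](Br)=[CH2:7]>>COC(=O)[C@@:1]1(Br)[C@@:2]2(Cl)C[C@H:5]([CH:4]=[CH:3]2)[CH2:7]1`

The two reactions drawn here belong to one class: read from left to right, each is a Diels-Alder reaction.

What stays the same in the fluoro member and the bromo member: the diene, a chlorocyclopentadiene. Its five-membered ring carries chlorine on C2, its two double bonds are C2-C3 and C4-C5, and an unlabelled methylene closes the ring between C5 and C2. The dienophile in each is a methyl acrylate with a halogen on it: C1-C7 is the double bond, C7 is the methylene end, and C1 bears the methyl ester group plus the halogen. Two bonds form, C2-C1 and C5-C7, and none breaks. C2-C3, C4-C5 and C1-C7 each drop to a single bond, and C3-C4 rises to a double bond. The one thing changed is that halogen: fluorine in the fluoro member, bromine in the bromo member. It sits directly on C1, a reacting atom that gains a bond. Each product is a bridged bicycle. A new six-membered ring runs through C1, C2, C3, C4, C5 and C7, and the old methylene bridges C2 and C5. Chlorine stays on C2, while the ester and the halogen stay on C1.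

One set of geometries, from the gas phase, serves both media; a gap is called only where it is larger than 1.0 kcal/mol; a barrier means, for both members, the height above the separated molecules; all barriers here are electronic energies from one level, B3LYP-D3(BJ)/def2-SVP.

The barriers in the gas phase are 6.2 kcal/mol for the fluoro member and 3.8 kcal/mol for the bromo member, a gap of 2.4 kcal/mol with the bromo member as the lower.

For the fluoro member the barrier in a conductor-like polarizable continuum model of toluene is 6.4 kcal/mol, for the bromo member it is 4.0 kcal/mol: the two lie 2.4 kcal/mol apart, and the bromo member has the lower barrier.

With the change of medium the fluoro member's barrier moves by +0.2 kcal/mol and the bromo member's by +0.2 kcal/mol; the gap, the bromo member's barrier less the fluoro member's, stays at -2.4 kcal/mol: no move, to the tenth.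

Taking the counted pairs of the class together, 3,493 pairs of 3,736 reactions, 0.4 kcal/mol is the median size of a barrier's move and 0.2 kcal/mol that of a gap's; eight of ten gaps move by 0.5 kcal/mol or less; counted over the 2,041 pairs whose gap is called in the gas phase: the same order in the conductor-like model of toluene in 1,891, the other order in none, too close to call in 150; the count holds this pair too.

Should a further pair of this class come up, the gap in the conductor-like model of toluene is usually found within 0.5 kcal/mol of the gap in the gas phase; the barriers themselves move at least twice as far: 0.4 kcal/mol in the median against 0.2 kcal/mol; none of these numbers says how accurate the continuum model is.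

This pair's own move of the gap, 0.0 kcal/mol, lies within the 0.5 kcal/mol of eight in ten; the pair's order holds: the bromo member has the lower barrier in the gas phase and in the conductor-like model of toluene.

How often such an estimate holds was counted on some computed cases of the class; for further cases it may hold less often.

On the same geometries the more reliable ωB97M-V/def2-TZVP gives gas-phase barriers of 13.4 kcal/mol for the fluoro member and 11.5 kcal/mol for the bromo member.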